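`CC(C)(C)[CH:1]=[N+:9]=[N-:4].FC(F)(F)[C:8]#[CH:3]>>CC(C)(C)[C@@H:1]1[N:9]=[N:4][C:8](C(F)(F)F)=[CH:3]1`

`c1ccc([CH:1]=[N+:9]=[N-:4])cc1.FC(F)(F)[C:8]#[CH:3]>>FC(F)(F)[C:8]1=[CH:3][C@@H:1](c2ccccc2)[N:9]=[N:4]1`

As drawn, from left to right, either reaction is a 1,3-dipolar cycloaddition of a diazo compound to an alkyne.

Both reactions use the same alkyne and the same diazo unit. The alkyne is a terminal one: C3 carries a hydrogen, and C8 carries the trifluoromethyl group. In the diazo unit, C1 carries one hydrogen and a double bond to the central nitrogen N9, which is joined in turn to the end nitrogen N4. As drawn, N9 has the formal positive charge and N4 the formal negative charge.

In the tert-butyl member and the phenyl member alike, two new bonds form in the same step: C1-C3 and N4-C8. No atom leaves, and no bond is drawn as breaking. C1-N9 drops to a single bond. C3-C8 is a triple bond in the alkyne and a double bond in the product.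

One group differs. The tert-butyl member has a tert-butyl group on C1, and the phenyl member has a phenyl group there. Either way, the group sits directly on an atom that gains a bond.

Each product is a five-membered ring made of C1, N9, N4, C8 and C3. The ring has its two nitrogens joined by a double bond and no formal charges. C1 is its one saturated ring atom, bearing a hydrogen and the group that differs.

A gap is called only where it is larger than 1.0 kcal/mol; for either member a barrier is the height above the separated molecules; the level and the medium stay the same throughout: B3LYP-D3(BJ)/def2-SVP, in the gas phase; the geometries come from B3LYP-D3(BJ)/def2-SVP for both kinds of energy, the harmonic frequencies from the same level; to get the zero-point-corrected energy, the harmonic vibrations' zero-point energy is added to the electronic energy.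

In electronic energy the calculation gives 5.2 kcal/mol for the tert-butyl member and 8.4 kcal/mol for the phenyl member: the two lie 3.2 kcal/mol apart, and the tert-butyl member has the lower barrier.

In the zero-point-corrected energy the barrier is 6.1 kcal/mol for the tert-butyl member and 9.2 kcal/mol for the phenyl member, a gap of 3.1 kcal/mol with the tert-butyl member as the lower.

Between electronic energy and the zero-point-corrected energy the two barriers move by +0.9 kcal/mol (the tert-butyl member) and +0.8 kcal/mol (the phenyl member); the gap between the two, counted as the phenyl member's barrier less the tert-butyl member's, changes from +3.2 kcal/mol to +3.1 kcal/mol, by 0.1 kcal/mol.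

Across 327 counted pairs of 313 reactions in this class, 1.1 kcal/mol is the median size of a barrier's move and 0.2 kcal/mol that of a gap's; eight of ten gaps move by 0.3 kcal/mol or less; the order that is called in electronic energy, in 226 pairs, stands in the zero-point-corrected energy in 219, is turned round in none and is too close to call in 7; the count holds this pair too.

When a further pair of the class is taken up, the gap in electronic energy carries over to the zero-point-corrected energy as it is, within 0.3 kcal/mol in eight cases of ten; a single barrier is another matter: its median move, 1.1 kcal/mol, is at least twice the gap's, 0.2 kcal/mol; none of these numbers says how accurate the harmonic treatment is.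

Here the gap moves by 0.1 kcal/mol and so lies within the 0.3 kcal/mol that eight of ten keep; and the order stands: the lower barrier is the tert-butyl member's in electronic energy and in the zero-point-corrected energy.

How often such an estimate holds was counted on some computed cases of the class; for further cases it may hold less often.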